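The groups at the reacting atoms can be read straight off the drawing: `C1COC([C:3]2=[CH:6][C@H:8]3O[C@@H:7]2[CH:4]=[CH:2]3)O1>>[CH:2]#[CH:4].C1COC([c:3]2[cH:7]o[cH:8][cH:6]2)O1`. C3 carries the one substituent of the molecule, a dioxolane ring joined through its acetal carbon, the carbon that holds both ring oxygens. That dioxolane is a five-membered ring of three carbons and two oxygens. C6, the other end of the substituted double bond, carries a single hydrogen and no group. C7 and C8, the two bridgehead carbons, each carry a hydrogen and the bridge oxygen. C7 is bonded to C3, so the carbon bearing the acetal group is its direct neighbour. C8 is bonded to C6, so its neighbour on that side bears hydrogen. C2 and C4 make up the second double bond of the reactant, and each of them carries a hydrogen and no group.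

The step drawn here, read from left to right, is a retro-Diels-Alder loss of an alkyne from a 7-oxanorbornadiene to a furan.

The reactant `[CH:2]1=[CH:4][C@H:7]2O[C@@H:8]1[CH:6]=[C:3]2C1OCCO1` is built on a six-membered carbon ring with an oxygen bridge across it. Set the two sides of the reaction against each other and the changes can be named one by one. C7-C4 breaks, and C8-C2 breaks. These are the two single bonds that tie the unsubstituted two-carbon unit to the bridgeheads. No new bond appears between atoms that were apart in the reactant. C4 and C2 leave with their hydrogens as the alkyne `[CH:2]#[CH:4]`, and C2-C4 becomes its triple bond. What stays behind is the furan `[cH:8]1[cH:6][c:3](C2OCCO2)[cH:7]o1`, a five-membered ring of four carbons and one oxygen. Inside that ring C7-C3 rises to a double bond and C6-C8 rises to a double bond, while C3-C6 drops to a single bond. The bridge oxygen keeps both of its carbons and becomes the ring oxygen of the furan, which runs C3, C7, oxygen, C8, C6 and back to C3. No bond of the dioxolane ring changes in the drawn step. The acetal carbon stays attached to C3, which in the furan is the ring carbon bonded to C7 and C6.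

Counted from the minimum at the reactant end of the path, the energies are electronic, at B3LYP-D3(BJ)/def2-SVP in the gas phase; how far a bond has come is measured by the share made of its change in Wiberg bond order from end to end of the path. 36.6 kcal/mol is the barrier, +8.8 kcal/mol the reaction energy. At the saddle point C7-C4 measures 2.11 Å (bond order 0.41) and C8-C2 measures 2.20 Å (bond order 0.38). The 90 steps of its class, computed alike, have a median of 60% for how far the two breaking bonds have come at the saddle point, and eight of ten lie between 59% and 62%; here it is 59% on the mean: this step lies at the lower edge of that span, within a point of its end. Cut in two at their median reaction energy, +11.2 kcal/mol, these steps stand so: the less uphill half has its saddle points at a median of 60%, the other half at 61%: within a point of each other: in this class the two halves do not part; this step is of the less uphill half. Beside two other classes computed alike, from the most downhill on, each with its median reaction energy and the median of how far the bonds have come at its saddle points: a 1,3-dipolar cycloaddition of a sulfine (a thiocarbonyl oxide) to an alkyne, 405 steps: -57.5 kcal/mol, 30%; a [2+2] cycloaddition of two ketenes to a 4-alkylidene beta-lactone (the diketene type), 251 steps: -30.8 kcal/mol, 33%; this step's class, 90 steps: +11.2 kcal/mol, 60%. On a next step of this step's class allow for 2 points to either side of the class's median: eight of ten or more of its steps lie within that. At the more reliable ωB97M-V/def2-TZVP the median reaction energy for the 1,3-dipolar cycloaddition of a sulfine to an alkyne would be about -50 kcal/mol in place of -57.5 kcal/mol.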